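Look at the two molecules before you think of any energy. The diene `[CH2:4]=[CH:1]/[CH:9]=[CH:3]/C` carries a methyl group on C3, while its other end, C4, is a plain methylene end. The second partner, `O=C1[CH:8]=[CH:6]C(=O)C(F)=C1`, is a ring of six atoms with two carbonyl groups and two ring double bonds. One of these double bonds bears a fluorine. The other one, C8-C6, bears only hydrogens, and each of its carbons sits next to a carbonyl group; C6 is beside the carbonyl carbon that also neighbours the fluorinated carbon.

What has to happen? Written out with labels, the step is `C/[CH:3]=[CH:9]/[CH:1]=[CH2:4].O=C1C=C(F)C(=O)[CH:6]=[CH:8]1>>C[C@@H:3]1[CH:9]=[CH:1][CH2:4][C@H:8]2C(=O)C=C(F)C(=O)[C@@H:6]12`. C4-C8 forms and C3-C6 forms. Inside the diene, C4-C1 drops to a single bond, C9-C3 drops to a single bond, and C1-C9 rises to a double bond. C8-C6 drops to a single bond as well. At the transition state the reacting atoms form a ring of six atoms, and its shape is exo.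

Now the question of the hour: how high is the barrier? And what must you name before a number means anything? You need a convention, and ours is this: barriers are counted from the separated molecules; unless something else is named they are given in electronic energy, in the gas phase, at ωB97M-V/def2-TZVP//B3LYP-D3(BJ)/def2-SVP. With that settled, the saddle point stands at a barrier of 14.0 kcal/mol in electronic energy above the separated molecules at ωB97M-V/def2-TZVP//B3LYP-D3(BJ)/def2-SVP in the gas phase.

From where else can you count? Two molecules that meet offer you a second starting point. For this one the calculation finds a barrier of 18.4 kcal/mol in electronic energy above the complex of the two partners at ωB97M-V/def2-TZVP//B3LYP-D3(BJ)/def2-SVP in the gas phase. How far apart do the two zeros lie at the level of the geometry itself? There, counted from the complex of the two partners the barrier in electronic energy at B3LYP-D3(BJ)/def2-SVP in the gas phase is 8.2 kcal/mol higher than counted from the separated molecules. The depth of the complex is no sharp number here: in a double-zeta basis close partners borrow each other's basis functions, and that lowers both the complex and the transition state by a few kcal/mol against the separated molecules.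

Next, keep the geometries and change the level. What does each one give? You find that on the geometries optimised at B3LYP-D3(BJ)/def2-SVP, the saddle point's and those of the minima on both sides, the barrier in electronic energy above the separated molecules in the gas phase comes to 6.3 kcal/mol at B3LYP-D3(BJ)/def2-SVP, 17.4 kcal/mol at B3LYP/6-31G(d), 10.4 kcal/mol at B3LYP-D3(BJ)/def2-TZVP and 14.0 kcal/mol at ωB97M-V/def2-TZVP. Take the shifts one at a time: set against B3LYP-D3(BJ)/def2-SVP, B3LYP/6-31G(d)//B3LYP-D3(BJ)/def2-SVP raises the barrier, counted from the separated molecules, by 11.1 kcal/mol, both in electronic energy in the gas phase. Likewise, set against B3LYP-D3(BJ)/def2-SVP, B3LYP-D3(BJ)/def2-TZVP//B3LYP-D3(BJ)/def2-SVP raises the barrier, counted from the separated molecules, by 4.1 kcal/mol, both in electronic energy in the gas phase.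

What does a surrounding medium do to the count? For the first continuum, going from the gas phase to a conductor-like polarizable continuum model of toluene at B3LYP-D3(BJ)/def2-SVP, in electronic energy, moves the barrier, counted from the separated molecules, by 0.2 kcal/mol, which counts as about the same. For acetonitrile, going from the gas phase to a conductor-like polarizable continuum model of acetonitrile at B3LYP-D3(BJ)/def2-SVP, in electronic energy, moves the barrier, counted from the separated molecules, by 0.6 kcal/mol, which counts as about the same. In the other model of that solvent, going from the gas phase to the SMD (solvation model based on density) continuum model of acetonitrile at B3LYP-D3(BJ)/def2-SVP, in electronic energy, moves the barrier, counted from the separated molecules, by 0.2 kcal/mol, which counts as about the same.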